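Start with the bonds in this reaction: `C=C/[CH:4]=[N+:5](/C)[O-:2].C[C:6](C)=[N:9]C(F)(F)F>>C=C[C@H:4]1[N:5](C)[O:2][C:6](C)(C)[N:9]1C(F)(F)F`. C4-N9 has to form, and O2-C6 has to form. Those are the two new bonds, and nothing drawn here breaks outright. C4-N5 drops to a single bond, and N9-C6 drops to a single bond. What do you get at the end? Read the product `C=C[C@H:4]1[N:5](C)[O:2][C:6](C)(C)[N:9]1C(F)(F)F` around its ring: C4, N5, O2, C6, N9, five atoms, closed by the new bonds. C6 carries two methyl groups, N9 the trifluoromethyl group, N5 a methyl group, and C4 keeps its vinyl group. As drawn, from left to right, this step is a 1,3-dipolar cycloaddition of a nitrone to an imine.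

Now for the question of this lecture. How high is the barrier of this step? And when somebody quotes you that barrier, what exactly are you being told? A barrier is a difference between two energies. So somebody has to say which energies. In this lecture energies are given in electronic energy at ωB97M-V/def2-TZVP//B3LYP-D3(BJ)/def2-SVP in the gas phase and a barrier is counted from the separated molecules, unless something else is named.

The saddle point of this step is exo, and its reacting atoms form a ring of five atoms. What does it cost to reach it? The calculation gives a barrier of 12.6 kcal/mol above the separated molecules, in electronic energy at ωB97M-V/def2-TZVP//B3LYP-D3(BJ)/def2-SVP in the gas phase.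

Is that the barrier, then? Keep the saddle point and the minima exactly where they are, and change only the level used for the energy. You are still looking at the same structures. With the saddle point and the minima on both sides kept as optimised at B3LYP-D3(BJ)/def2-SVP, the barrier in electronic energy above the separated molecules in the gas phase comes to 9.6 kcal/mol at B3LYP-D3(BJ)/def2-SVP, 10.6 kcal/mol at B3LYP-D3(BJ)/6-31G(d), 8.7 kcal/mol at M06-2X/6-31G(d), 14.1 kcal/mol at ωB97X-D/6-311+G(d,p) and 12.6 kcal/mol at ωB97M-V/def2-TZVP.

Now set three of these against the geometry's own level, one pair at a time. For the first pair, from B3LYP-D3(BJ)/def2-SVP to B3LYP-D3(BJ)/6-31G(d)//B3LYP-D3(BJ)/def2-SVP the barrier, counted from the separated molecules, moves by 1.0 kcal/mol: the two values count as about the same; both barriers are in electronic energy in the gas phase. Next, from B3LYP-D3(BJ)/def2-SVP to M06-2X/6-31G(d)//B3LYP-D3(BJ)/def2-SVP the barrier, counted from the separated molecules, moves by 0.9 kcal/mol: the two values count as about the same; both barriers are in electronic energy in the gas phase. For the third pair, from B3LYP-D3(BJ)/def2-SVP to ωB97X-D/6-311+G(d,p)//B3LYP-D3(BJ)/def2-SVP the barrier, counted from the separated molecules, rises by 4.5 kcal/mol; both barriers are in electronic energy in the gas phase.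

Leave the climb now and turn to the far end of the path. Where does the step lead? This step has a reaction energy that comes to -4.8 kcal/mol between the minima at the two ends of the path, in electronic energy at B3LYP-D3(BJ)/def2-SVP in the gas phase. It also has a reaction energy that comes to -11.8 kcal/mol between the minima at the two ends of the path, in electronic energy at ωB97M-V/def2-TZVP//B3LYP-D3(BJ)/def2-SVP in the gas phase.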